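`O=[C:6]1[CH2:4][CH:7]=[CH:5][C@H:1](c2ncco2)[O:3]1>>O=[C:6]=[O:3].c1coc(/[CH:1]=[CH:5]\[CH:7]=[CH2:4])n1`

`O=[C:6]1[CH2:4][CH:7]=[CH:5][C@H:1](C2CCCC2)[O:3]1>>O=[C:6]=[O:3].C1CCC(/[CH:1]=[CH:5]\[CH:7]=[CH2:4])C1`

The two reactions shown share their class: either one, taken from left to right as drawn, is a retro-hetero-Diels-Alder loss of carbon dioxide from a 3,6-dihydro-2-pyranone to a diene.

A single group separates the two reactions: the oxazol-2-yl member bears an oxazol-2-yl ring where the cyclopentyl member bears a cyclopentyl ring. The left-hand side of each reaction is one molecule, a six-membered cyclic ester with one carbon-carbon double bond in the ring. The right-hand side is two molecules, carbon dioxide and an open-chain diene that carries the group. In both members, two bonds of the left-hand side are lost, C4-C6 and C1-O3. C6 and O3 end up in the carbon dioxide, where O3-C6 rises to a double bond. The four remaining chain carbons make up the diene: C4-C7 rises to a double bond, C5-C1 rises to a double bond, and C7-C5 drops to a single bond. The group sits on C1 on each side, directly on an atom whose bonds change: on the left-hand side C1 is the ring carbon bonded to O3, and on the right-hand side it is one end of the diene chain, with the methylene carbon C4 at the other end. In the oxazol-2-yl member the atom bonded to C1 is the ring carbon between the nitrogen and the oxygen of the oxazole; in the cyclopentyl member it is a saturated ring carbon.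

A difference of 1.0 kcal/mol or less is too close to call; above that, the lower reaction energy is the more negative or less positive one; the structures of reactants and products were optimised once, at B3LYP-D3(BJ)/def2-SVP, and both levels use them; both reaction energies are defined alike: the difference between the separate, relaxed molecules of the two sides, with the left-hand side subtracted; neither the kind of energy nor the medium changes: each number is an electronic reaction energy in the gas phase. At B3LYP-D3(BJ)/def2-SVP the reaction energy of the oxazol-2-yl member is -5.7 kcal/mol and that of the cyclopentyl member 4.9 kcal/mol: the oxazol-2-yl member is lower in reaction energy by 10.6 kcal/mol. For the reaction energy at B3LYP-D3(BJ)/def2-TZVP the calculation returns -11.6 kcal/mol for the oxazol-2-yl member and -2.4 kcal/mol for the cyclopentyl member; the difference comes to 9.2 kcal/mol, and the lower value belongs to the oxazol-2-yl member. The difference, the cyclopentyl member's reaction energy less the oxazol-2-yl member's, is what a formal exchange would cost or give: the cyclopentyl member's reaction forwards together with the oxazol-2-yl member's backwards. On going from B3LYP-D3(BJ)/def2-SVP to B3LYP-D3(BJ)/def2-TZVP the reaction energy of the oxazol-2-yl member shifts by -5.9 kcal/mol, the one of the cyclopentyl member by -7.3 kcal/mol: the difference goes from +10.6 kcal/mol to +9.2 kcal/mol, a change of 1.4 kcal/mol. For this class the count runs over 387 pairs, which draw on 306 reactions: by size, reaction energies shift by 6.6 kcal/mol in the median and differences change by 0.3 kcal/mol; eight in ten differences change by no more than 0.8 kcal/mol; of 285 pairs with a lower member at B3LYP-D3(BJ)/def2-SVP, that member is still the lower at B3LYP-D3(BJ)/def2-TZVP in 259, the other one in none, and the call is too close in 26; this pair was itself counted. For a pair of the class that was not counted, no correction is applied: the difference at B3LYP-D3(BJ)/def2-SVP is taken over at B3LYP-D3(BJ)/def2-TZVP, and eight times out of ten that misses by 0.8 kcal/mol or less; in 259 of the 285 ranked pairs the lower member stays the same; one reaction energy alone shifts by 6.6 kcal/mol in the median, at least double the 0.3 kcal/mol of a difference; whether either level is right in itself, these counts do not say. The rule, applied to this pair, misses by 1.4 kcal/mol, outside the 0.8 kcal/mol allowed; and the oxazol-2-yl member keeps the lower reaction energy from B3LYP-D3(BJ)/def2-SVP to B3LYP-D3(BJ)/def2-TZVP.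

How often such an estimate holds was counted on some computed cases of the class; for further cases it may hold less often.

On the same geometries the more reliable ωB97M-V/def2-TZVP gives reaction energies of -2.7 kcal/mol for the oxazol-2-yl member and +4.9 kcal/mol for the cyclopentyl member. In electronic energy the step for the cyclopentyl member is therefore uphill, not downhill.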